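The diene `[CH2:4]=[CH:5]/[CH:9]=[CH:7]/F` carries a fluorine on its terminal carbon C7, while its other end, C4, is a plain methylene. The alkene partner `[CH2:2]=[C:8](CO)C(=O)OC` bears a methyl ester group and a hydroxymethyl group, both on C8, and its other carbon, C2, is again a methylene end. With labels the step is `F/[CH:7]=[CH:9]/[CH:5]=[CH2:4].COC(=O)[C:8](CO)=[CH2:2]>>COC(=O)[C@@:8]1(CO)[C@@H:7](F)[CH:9]=[CH:5][CH2:4][CH2:2]1`.

Which bonds must change? C4-C2 forms and C7-C8 forms, so a six-membered carbocycle closes. C4-C5, C9-C7 and C2-C8 each drop to a single bond, and C5-C9 rises to a double bond. In the product C8 has four carbon neighbours and sits next to the fluorine-bearing C7.

What would one expect from the structures alone? The forecaster reasoned that the ester group on C8 should make the alkene a good partner for a diene. It reasoned that the hydroxymethyl group on the same carbon should add to the cost of closing C7-C8, and that the fluorine on C7 should add repulsion. The forecaster concluded that the barrier should lie toward the upper end of the range it thought usual for such cycloadditions. For the reaction energy the forecaster reasoned that trading two pi bonds for two sigma bonds should release much energy, and that the neighbouring fluorine and quaternary carbon should take some of it back.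

How high is the saddle point? First the convention: the level is ωB97M-V/def2-TZVP//B3LYP-D3(BJ)/def2-SVP in the gas phase and the energies are given in electronic energy, unless something else is named; a barrier is counted from the separated molecules. The calculation finds a barrier in electronic energy above the separated molecules at ωB97M-V/def2-TZVP//B3LYP-D3(BJ)/def2-SVP in the gas phase that comes to 17.0 kcal/mol. On the height of the climb, the blind forecast of 21.0 kcal/mol for the barrier in electronic energy above the separated molecules at ωB97M-V/def2-TZVP//B3LYP-D3(BJ)/def2-SVP in the gas phase lies 4.0 kcal/mol over the calculated value. Across the whole step there is a reaction energy of -46.2 kcal/mol in electronic energy between the separate, relaxed molecules of the two sides at ωB97M-V/def2-TZVP//B3LYP-D3(BJ)/def2-SVP in the gas phase. The blind forecast of -38.0 kcal/mol for the reaction energy in electronic energy between the separate, relaxed molecules of the two sides at ωB97M-V/def2-TZVP//B3LYP-D3(BJ)/def2-SVP in the gas phase lies 8.2 kcal/mol over the calculated value.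

What happens when the kind of energy is changed? As a start, going from electronic energy to electronic energy with zero-point energy at B3LYP-D3(BJ)/def2-SVP in the gas phase raises the barrier, counted from the separated molecules, by 1.8 kcal/mol. The enthalpy of activation is the difference in enthalpy between the transition state and the chosen starting point, that is, the electronic energy with zero-point and thermal terms included. For this step going from electronic energy to enthalpy at B3LYP-D3(BJ)/def2-SVP in the gas phase moves the barrier, counted from the separated molecules, by 0.9 kcal/mol, which counts as about the same. The free energy comes next: going from electronic energy to free energy (harmonic, 1 atm) at B3LYP-D3(BJ)/def2-SVP in the gas phase raises the barrier, counted from the separated molecules, by 15.7 kcal/mol. With the low modes treated after Grimme and the standard state changed, the optimised structures yield a barrier in free energy (low modes after Grimme, 1 M) above the separated molecules at ωB97M-V/def2-TZVP//B3LYP-D3(BJ)/def2-SVP in the gas phase that comes to 31.1 kcal/mol.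

From where is the count taken? The two partners can also meet in a complex ahead of the saddle point, and that zero leads to a barrier in electronic energy above the complex of the two partners at ωB97M-V/def2-TZVP//B3LYP-D3(BJ)/def2-SVP in the gas phase that comes to 20.0 kcal/mol.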